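Question: what does the step `[BH3-:3][NH3+:9].C[Si](C)(C)OC[CH:4]=[O:2]>>[BH2:3][NH2:9].C[Si](C)(C)OC[CH2:4][OH:2]` do to its reacting atoms, and how high is its barrier?

In `[BH3-:3][NH3+:9]`, boron B3 bears three hydrogens, H3 among them, and nitrogen N9 bears three hydrogens, H9 among them. B3 and N9 are joined directly, with a formal negative charge drawn on B3 and a formal positive charge drawn on N9. In `C[Si](C)(C)OC[CH:4]=[O:2]`, the aldehyde carbon C4 bears one hydrogen, a double bond to O2 and a methylene group, and that methylene group carries the oxygen of a trimethylsilyl ether. O2 is the end atom of the carbonyl group and carries nothing beyond its double bond to C4. The step drawn here, read from left to right, is a transfer of two hydrogens from an amine borane to a carbonyl group.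

The two hydrogens start on neighbouring atoms of the amine borane, and they end on the two atoms of the carbonyl group. H3 passes from boron to carbon: B3-H3 breaks and H3-C4 forms. H9 passes from nitrogen to oxygen: H9-N9 breaks and H9-O2 forms. Two bonds form and two break in the same step, and C4-O2 drops to a single bond. The methylene group and the trimethylsilyl ether stand next to C4 on both sides of the arrow, drawn alike.

New in `C[Si](C)(C)OC[CH2:4][OH:2]` are a hydroxyl group at O2 and a second hydrogen at C4, which makes this product a primary alcohol that still carries its silyl ether. The other product, `[BH2:3][NH2:9]`, has two hydrogens on B3 and two on N9, and its formal charges are gone.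

Electronic energies in the gas phase, barriers from the complex of the two partners; both levels on geometries from B3LYP-D3(BJ)/def2-SVP. The two molecules first bind to a complex that lies 14.5 kcal/mol below them at B3LYP-D3(BJ)/def2-SVP; the saddle point lies above that complex and 4.7 kcal/mol below the separated molecules: hence the barriers here count from the complex. Keep basis-set superposition in mind: with a double-zeta basis, partners that sit close use each other's basis functions, so the complex and the saddle point both come out a few kcal/mol too low relative to the separated molecules. At B3LYP-D3(BJ)/def2-SVP this step's barrier is 9.8 kcal/mol, at ωB97M-V/def2-TZVP 13.3 kcal/mol: a move by +3.5 kcal/mol. In its class, 155 steps computed alike, the same change comes to +3.4 kcal/mol in the median and to between +2.4 kcal/mol and +4.3 kcal/mol in eight of ten: this step lies inside that span. What to allow for on a next step of this class computed alike: 1.0 kcal/mol around the barrier at B3LYP-D3(BJ)/def2-SVP with the class's median added, as in eight of ten or more of these steps. For this step the sum is 13.2 kcal/mol and the barrier at ωB97M-V/def2-TZVP 13.3 kcal/mol: 0.1 kcal/mol apart, within the allowance; without the median added the miss is 3.5 kcal/mol; this step is one of the 155 steps counted.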